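`CC(C)(C)[C:8]#[N+:1][CH2-:2].C[C:9]#[C:3]Br`

The bonds to be made and broken among C8, C9, C2 and C3 can be read from the step as drawn, `CC(C)(C)[C:8]#[N+:1][CH2-:2].C[C:9]#[C:3]Br>>CC(C)(C)[C:8]1=[N:1][CH2:2][C:3](Br)=[C:9]1C`. The step drawn here, read from left to right, is a 1,3-dipolar cycloaddition of a nitrile ylide to an alkyne.

Take the partners one at a time. The nitrile ylide `[CH2-:2][N+:1]#[C:8]C(C)(C)C` offers a chain of three reacting atoms, C8, N1 and C2. C8 carries a tert-butyl group, so the atom next to C8 is a quaternary carbon bearing three methyl groups. N1 stands in the middle of the chain and bears the formal positive charge. C2 is a methylene end with two hydrogens, and it bears the formal negative charge. The alkyne `C[C:9]#[C:3]Br` offers two reacting atoms, C9 and C3, joined by the triple bond. C9 carries a methyl group and C3 carries a bromine atom, and neither of these two carbons bears a hydrogen.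

Two bonds form, C8-C9 and C2-C3. C8-C9 joins the carbon with the tert-butyl group to the carbon with the methyl group. C2-C3 joins the methylene end to the carbon with the bromine atom. No bond breaks outright in this step. The triple bond C9-C3 of the alkyne becomes a double bond, and the triple bond of the ylide is likewise drawn as a double bond in the product. C2-N1 is drawn as a single bond on both sides of the arrow. No hydrogen moves, and the bromine atom stays on its carbon.

The product `C[C:9]1=[C:3](Br)[CH2:2][N:1]=[C:8]1C(C)(C)C` holds a five-membered ring and carries no formal charge. Going round the ring from the nitrogen, the atoms run N1, C2, C3, C9, C8 and back to N1. C2 remains a methylene group, now standing between N1 and C3. C3 bears the bromine atom and C9 the methyl group, one at each end of the new ring double bond. C8 bears the tert-butyl group and is the carbon of the ring's double bond to nitrogen.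

A bond's progress is the share made of its change in Wiberg bond order from end to end of the path; the energies, electronic, in the gas phase, at B3LYP-D3(BJ)/def2-SVP, count from the complex of the two partners. The barrier comes to 12.7 kcal/mol, the reaction energy to -89.9 kcal/mol. At the saddle point C8-C9 measures 2.59 Å (bond order 0.17) and C2-C3 measures 2.46 Å (bond order 0.19). There the two forming bonds have come 17% of their way on the mean; in its class, 46 steps computed alike, the median is 16% and eight of ten lie between 14% and 20%: this step lies inside that span. Up to a reaction energy of -91.5 kcal/mol, their median, these steps make up the more downhill half, with saddle points at a median of 16%; the other half at 17%: in this class the two halves do not part clearly; this step is of the less downhill half. Three classes, computed alike and ordered by their median reaction energies, each with that median and, behind it, the median of how far the bonds have come at its saddle points: this step's class, 46 steps: -91.5 kcal/mol, 16%; a 6 pi electrocyclic ring closure, 174 steps: -22.7 kcal/mol, 40%; a 1,3-dipolar cycloaddition of nitrous oxide to an alkene, 71 steps: +0.9 kcal/mol, 42%. At the more reliable ωB97M-V/def2-TZVP the median reaction energy for the 1,3-dipolar cycloaddition of nitrous oxide to an alkene would be about -5 kcal/mol in place of +0.9 kcal/mol, so over half of the steps counted for it are downhill, not uphill.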